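The bonds to be made and broken can be read straight off the drawn reaction: `COC(OC)[C:1](=[C:7]=[O:8])[C:9](C)=[O:10].C[C:5]#[CH:3]>>COC(OC)[c:1]1[c:7](=[O:8])[cH:3][c:5](C)[o:10][c:9]1C`. Two bonds form, O10-C5 and C7-C3, and no bond breaks outright. Everything else is a shift of bond order along the atoms between them.

Start with the left-hand partner. C1 carries a dimethoxymethyl group and is double-bonded to C7, which in turn is double-bonded to O8: that is a ketene unit. C1 also carries an acetyl group, with C9 as its carbonyl carbon and O10 as its oxygen. The other partner is propyne: C3 is the terminal alkyne carbon with its hydrogen, and C5 is the inner one with the methyl group.

Now connect them. C7 bonds to the terminal carbon C3, and O10 bonds to the methyl-bearing carbon C5. Walking round gives O10, C9, C1, C7, C3, C5 and back to O10, so a six-membered ring closes, with four atoms from the ketene partner and two from propyne. The valences then settle round that ring. C9-C1 rises to a double bond. O10-C9 drops to a single bond, and the acetyl oxygen ends up as the ring oxygen. C1-C7 drops to a single bond, and O8 stays on C7 as the ring ketone oxygen. C5-C3 drops from a triple to a double bond. The dimethoxymethyl group stays on C1, and the two methyl groups stay on C9 and C5. The product is a pyranone, with its ketone carbon C7 flanked by C1 and C3, and its ring oxygen flanked by C9 and C5.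

Energies are electronic, at B3LYP-D3(BJ)/def2-SVP; the barrier is counted from the complex of the two partners; each number in a solvent rests on single points at the gas-phase geometries and is set against the gas phase; 0.5 kcal/mol or less counts as about the same. The calculation gives this step a barrier of 19.0 kcal/mol in the gas phase. The conductor-like model raises the barrier by 0.6 kcal/mol in acetonitrile and raises it by 0.3 kcal/mol in toluene: the second counts as about the same as in the gas phase. SMD raises the barrier by 0.4 kcal/mol in acetonitrile and lowers it by 0.3 kcal/mol in toluene: both count as about the same as in the gas phase. Between the conductor-like model and SMD the barrier differs most for toluene: by 0.6 kcal/mol, SMD's being the lower. Charges are IAO charges. The labelled atoms are, as drawn, C1, C7 and O8 of the ketene unit, C9 and O10 of the acetyl group, and C3 and C5 of the alkyne; at them O10-C5 and C7-C3 form, C9-C1 rises to a double bond, O10-C9 and C1-C7 drop to single bonds, and C5-C3 drops from a triple to a double bond. At the transition state the labelled atoms bear about as much charge, signs aside, as at the reactant end of the path. Take 100 steps computed alike whose labelled atoms bear about as much charge, signs aside, at the transition state: acetonitrile in the conductor-like model lowers the barrier in 46 of them, leaves it about the same in 36 and raises it in 18; this step is among the 18 with the higher barrier; in SMD acetonitrile leaves this step's barrier about the same.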